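Two different ends mark the open chain on the left of `c1ccc(/[CH:3]=[CH:7]/[CH:5]=[CH:1]\[CH:4]=[CH2:2])nc1>>c1ccc([C@@H:3]2[CH2:2][CH:4]=[CH:1][CH:5]=[CH:7]2)nc1`: an unsubstituted methylene end at C2 and a pyridyl group at C3. As drawn, from left to right, this step is a 6 pi electrocyclic ring closure.

The left-hand molecule is an open chain of six carbons, running C3, C7, C5, C1, C4, C2. As drawn, it has three double bonds, C7-C3, C1-C5 and C2-C4, joined through the single bonds C5-C7 and C4-C1. C3 carries one hydrogen besides the pyridyl group, and C2 carries two hydrogens. Each of the inner carbons C7, C5, C1 and C4 carries one hydrogen and no other group. The pyridyl group is joined through the ring carbon next to its nitrogen. The central double bond C1-C5 is drawn cis, with C4 and C7 on the same side of it. C7-C3 is drawn trans, with the pyridyl group and C5 on opposite sides.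

The chain ends C2 and C3 are the atoms that join: the new bond C2-C3 forms between the methylene carbon and the carbon bearing the pyridyl group. This is the one bond formed, and every other change along the chain is a change of order. C2-C4, C1-C5 and C7-C3 each drop to a single bond. C4-C1 and C5-C7 each rise to a double bond. Every bond of the pyridine ring is drawn alike on both sides, and the pyridyl group stays on C3.

The product is a cyclohexadiene: a new six-membered carbon ring, closed by C2-C3, with its double bonds at C4-C1 and C5-C7. C2 is now a ring methylene, and C3 is now a saturated ring carbon bearing one hydrogen and the pyridyl group, drawn with a defined configuration.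

B3LYP-D3(BJ)/def2-SVP for energies, geometries and harmonic frequencies alike, an ideal gas at 298.15 K and 1 atm; in this class one molecule passes through the saddle point, and barriers count from the reactant at its lowest located minimum. From electronic to Gibbs free energy a barrier adds three changes: zero-point energy, thermal enthalpy, and entropy times minus the temperature. 29.5 kcal/mol in electronic energy, 30.0 kcal/mol in free energy: a correction of +0.5 kcal/mol. One molecule keeps its translation and nearly all its rotation: the entropy term alone comes to +1.5 kcal/mol. 173 reactions of the class are counted: their median correction is +0.8 kcal/mol, and four of five run from 0.0 kcal/mol to +1.3 kcal/mol; here it lies inside that range. A margin of 0.8 kcal/mol around the electronic barrier plus 0.8 kcal/mol took in at least four in five of these reactions: keep it for a further reaction. This reaction's own sum, 30.3 kcal/mol, misses the computed 30.0 kcal/mol by 0.3 kcal/mol: inside the margin.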